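`C[C:5](=[N:1]/N)/[C:9](C)=[CH:7]/N`

Four atoms carry everything that changes here, and they close into a ring: N1, C5, C9 and C7. In the open chain `C[C:5](=[N:1]/N)/[C:9](C)=[CH:7]/N` three of the four links are already there. N1 is joined to C5 by a double bond, C5 to C9 by a single bond, C9 to C7 by a double bond. N1 also bears an amino group, C7 bears another, and C5 and C9 each carry a methyl group. The two ends of this chain, N1 and C7, are not bonded to each other.

The product `C[C:5]1=[C:9](C)[C@@H:7](N)[N:1]1N` has a ring of four atoms as drawn. What must happen to get there can be read from the two drawings. C7-N1 forms. C9-C7 drops to a single bond. C5-C9 rises to a double bond. C5-N1 drops to a single bond. One new bond, then, and three bonds whose order shifts around the ring.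

That much is bookkeeping. What has to be known beyond it? How high is the barrier? Where on the path does the transition state lie? Does the path run in one stage or in several? And how far has C7-N1 come at each place we look?

Two conventions are needed beforehand. On energies, barriers are counted from the minimum at the reactant end of the path; unless something else is named they are given in electronic energy, in the gas phase, at B3LYP-D3(BJ)/def2-SVP. On bonding, the bond orders are of Wiberg's kind, in the IAO basis.

Start at the reactant end of the stretch and look at the gap between the two chain ends, the only place where a bond is missing. In the calculation, at 2% of the stretch of the path in which the bonds change the electronic energy at B3LYP-D3(BJ)/def2-SVP in the gas phase is 28.3 kcal/mol above the minimum at the reactant end of the path, with C7-N1 at 2.64 Å (bond order 0.10).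

The next thing to know is where the top of the path lies. According to the computed path, the transition state comes at 54% of the stretch of the path in which the bonds change. What does the molecule look like at that place, and in particular what separates C7 from N1? There, at 54% of the stretch of the path in which the bonds change the electronic energy at B3LYP-D3(BJ)/def2-SVP in the gas phase is 50.4 kcal/mol above the minimum at the reactant end of the path, with C7-N1 at 2.20 Å (bond order 0.44). Does that position mean anything in terms of the bonds themselves? As a second measure, C7-N1 is half changed at 55% of the stretch of the path in which the bonds change. The verdict on the position is this: judged by how far the bond changes have come, the transition state is central.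

Is there any halt along the way, a resting place between the open chain and the ring? On this question, the path runs in one stage.

Now the height itself. The path's own level yields a 50.4 kcal/mol barrier in electronic energy above the minimum at the reactant end of the path at B3LYP-D3(BJ)/def2-SVP in the gas phase. One method alone is thin evidence for an energy, and a second one on the same geometries returns a 52.4 kcal/mol barrier in electronic energy above the minimum at the reactant end of the path at ωB97M-V/def2-TZVP//B3LYP-D3(BJ)/def2-SVP in the gas phase.

What remains is the product end of the stretch. The thing to inspect is again the contact between C7 and N1, which the drawing of the product shows as a single bond in the ring. How long is it there, what order does it have, and where does the energy stand? The computed path has the answer: at 99% of the stretch of the path in which the bonds change the electronic energy at B3LYP-D3(BJ)/def2-SVP in the gas phase is 32.4 kcal/mol above the minimum at the reactant end of the path, with C7-N1 at 1.64 Å (bond order 0.82).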